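`C[SiH:2](C)[C:9](c1ccco1)=[O:5]>>C[SiH:2](C)[O:5][C:9]c1ccco1`

`C[SiH:2](C)[C:9](c1ccncc1)=[O:5]>>C[SiH:2](C)[O:5][C:9]c1ccncc1`

The two reactions drawn here belong to one class: read from left to right, each is a 1,2-shift of silicon from carbon to oxygen in an acylsilane.

In both reactions the reacting unit is the same: a silicon atom, Si2, carrying two methyl groups and one hydrogen, stands on the carbonyl carbon C9, whose oxygen is O5. In the 2-furyl member and in the 4-pyridyl member alike, Si2-O5 forms, Si2-C9 breaks, and C9-O5 drops to a single bond. The two methyl groups and the hydrogen on silicon take no part in these bond changes. The one group that is changed from one member to the other is the ring on C9. It sits directly on a reacting atom, the atom that gives up its bond to silicon, and its own bond to that atom is drawn on both sides of each reaction. In the 2-furyl member the ring has five atoms, four carbons and one oxygen, and it is attached through the carbon next to that oxygen. In the 4-pyridyl member the ring has six atoms, five carbons and one nitrogen, and it is attached through the carbon opposite that nitrogen. Each product has O5 between Si2 and C9, and C9 is drawn as a carbene carbon with two bonds, one to O5 and one to the ring.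

The two barriers have one kind of zero: the reactant at its lowest located minimum; the kind of energy and the medium stay the same throughout: electronic energy, in the gas phase; one set of geometries, from B3LYP-D3(BJ)/def2-SVP, serves both levels; which barrier is the lower is said only for gaps over 1.0 kcal/mol.

At B3LYP-D3(BJ)/def2-SVP the barrier is 36.2 kcal/mol for the 2-furyl member and 37.3 kcal/mol for the 4-pyridyl member; the 2-furyl member's is the lower by 1.1 kcal/mol.

The 2-furyl member comes to a barrier of 29.3 kcal/mol at ωB97M-V/def2-TZVP, the 4-pyridyl member to one of 30.4 kcal/mol; between the two lies a gap of 1.1 kcal/mol, the 2-furyl member being the lower.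

The barriers move by -6.9 kcal/mol for the 2-furyl member and by -6.9 kcal/mol for the 4-pyridyl member between B3LYP-D3(BJ)/def2-SVP and ωB97M-V/def2-TZVP; the gap, the 4-pyridyl member's barrier less the 2-furyl member's, stays at +1.1 kcal/mol: no move, to the tenth.

Over 98 counted pairs, made of 80 reactions of this class, a single barrier moves by a median of 6.8 kcal/mol, the gap of a pair by a median of 0.5 kcal/mol, signs left aside; eight of ten gaps keep within 1.0 kcal/mol; among the 60 pairs with a called gap at B3LYP-D3(BJ)/def2-SVP the order is the same at ωB97M-V/def2-TZVP for 54, the other way round for none and too close to call for 6; this pair is among those counted.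

Where a further pair of the class comes in, the gap at B3LYP-D3(BJ)/def2-SVP stands for the gap at ωB97M-V/def2-TZVP, give or take 1.0 kcal/mol in eight cases of ten; against a gap's 0.5 kcal/mol, a barrier's own median move is 6.8 kcal/mol: twice as much or more; these numbers leave aside how near either level comes to the truth.

This pair's gap moves by 0.0 kcal/mol, within the 1.0 kcal/mol that eight of ten keep; the pair's order holds: the 2-furyl member has the lower barrier at B3LYP-D3(BJ)/def2-SVP and at ωB97M-V/def2-TZVP.

How often such an estimate holds was counted on some computed cases of the class; for further cases it may hold less often.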